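Let us start with what you can read off the drawing. The reactant is `C[O:3][NH:4]/[CH:6]=[CH:2]\[C-:7]=[NH2+:5]`, and the whole change is `C[O:3][NH:4]/[CH:6]=[CH:2]\[C-:7]=[NH2+:5]>>[H]/[N:4]=[CH:6]/[CH:2]=[C:7](\[O:3]C)[NH2:5]`. Look at the two ends of the chain. At one end N4 carries a hydrogen and the oxygen O3, and O3 in turn carries a methyl group. At the other end C7 is drawn with a negative formal charge, and it is doubly bonded to N5, which holds two hydrogens and a positive formal charge. Between them lie C6 and C2, drawn with a double bond and with the two chain ends on the same side of it.

What has to happen to reach `[H]/[N:4]=[CH:6]/[CH:2]=[C:7](\[O:3]C)[NH2:5]`? The methoxy oxygen changes its partner. C7-O3 forms, and O3-N4 breaks. The rest of the chain is redrawn around this. C6-N4 rises to a double bond, C2-C6 drops to a single bond, C2-C7 rises to a double bond, and C7-N5 drops to a single bond, which leaves N5 as a plain amino group and removes both formal charges.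

Three questions stay open. Does the oxygen travel in a single pass or with a stop on the way? Where on the path does the top of the energy lie? And how high is it?

Two conventions, so that you know what each number means: the charges are IAO charges and the bond orders are of Wiberg's kind, in the IAO basis; and the level is B3LYP-D3(BJ)/def2-SVP in the gas phase and the energies are given in electronic energy, unless something else is named; a barrier is counted from the minimum at the reactant end of the path.

Now the shape of the path: the path runs in one stage. Where is the top? In the calculation the transition state comes at 34% of the stretch of the path in which the bonds change, and judged by how far the bond changes have come, the transition state is early. How high is it? The path itself has a barrier of 32.4 kcal/mol in electronic energy above the minimum at the reactant end of the path at B3LYP-D3(BJ)/def2-SVP in the gas phase. A single-point energy on the same geometries gives a barrier of 36.6 kcal/mol in electronic energy above the minimum at the reactant end of the path at ωB97M-V/def2-TZVP//B3LYP-D3(BJ)/def2-SVP in the gas phase.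

How do the two bonds to O3 stand along the way? For the new bond, C7-O3 is half changed at 44% of the stretch of the path in which the bonds change. For the old one, O3-N4 is half changed at 38% of that stretch.

Now walk past the top and look at the oxygen between its two partners. Keep your eye on both distances from O3 and on both bond orders: at 50% of the stretch of the path in which the bonds change the electronic energy at B3LYP-D3(BJ)/def2-SVP in the gas phase is 24.6 kcal/mol above the minimum at the reactant end of the path, with C7-O3 at 1.90 Å (bond order 0.64), O3-N4 at 1.93 Å (0.28).

What remains to look at? Go on to the product end of the stretch and ask what O3 still has to do with N4, and what the link to C7 has become. There, at 96% of that stretch the energy is -40.5 kcal/mol, with C7-O3 at 1.42 Å (bond order 0.99), O3-N4 at 2.33 Å (0.02).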